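Let us put the step on the board: `C[C:5]#[N+:3][N-:9][C:8](c1cccc(C#N)c1)=[O:1]>>C[c:5]1[n:3][n:9][c:8](-c2cccc(C#N)c2)[o:1]1`.

The one bond drawn as forming is C5-O1, and no bond is drawn as breaking. The drawing also changes the bonds around it. C8-O1, a double bond on the left, drops to a single bond on the right. N9-C8 rises to a double bond. C5-N3, a triple bond on the left, is a ring bond on the right. Let us walk along the chain on the left: O1 is joined to C8, C8 to N9, N9 to N3 and N3 to C5, so joining the two ends closes a ring. The right-hand structure has a five-membered ring. On the left we see a formal plus on N3 and a formal minus on N9, and on the right we see no formal charges. C5 carries the methyl group. C8 carries the benzene ring with its cyano group, and that group looks the same on both sides.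

The step drawn here, read from left to right, is a ring closure of an N-acyl nitrile imine to a 1,3,4-oxadiazole.

We have three things to ask. How high is the saddle point between the open chain and the ring? From where do we start the count? And how far does the number move when we keep the geometries and change the level?

What follows is electronic energy at ωB97M-V/def2-TZVP on geometries from B3LYP-D3(BJ)/def2-SVP in the gas phase wherever nothing else is named, with each barrier counted from the reactant at its lowest located minimum. Between the open chain and the ring stands a 5.3 kcal/mol barrier in electronic energy above the reactant at its lowest located minimum at ωB97M-V/def2-TZVP//B3LYP-D3(BJ)/def2-SVP in the gas phase.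

Now the starting point. Only one molecule takes part here, and the path has a minimum at its reactant end, a starting point of its own. That start gives the same saddle point a 5.1 kcal/mol barrier in electronic energy above the minimum at the reactant end of the path at ωB97M-V/def2-TZVP//B3LYP-D3(BJ)/def2-SVP in the gas phase.

Next we leave the geometries alone and change only the level. The barrier in electronic energy above the reactant at its lowest located minimum in the gas phase, always with the saddle point and the minima on both sides as optimised at B3LYP-D3(BJ)/def2-SVP, comes to 7.3 kcal/mol at B3LYP-D3(BJ)/def2-SVP, 5.4 kcal/mol at B3LYP-D3(BJ)/6-31G(d), 7.6 kcal/mol at PBE0-D3(BJ)/def2-SVP, 7.7 kcal/mol at ωB97X-D/def2-SVP and 5.3 kcal/mol at ωB97M-V/def2-TZVP.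

How far does each level move the number from the one that made the geometries? We take them in turn. Set against B3LYP-D3(BJ)/def2-SVP, B3LYP-D3(BJ)/6-31G(d)//B3LYP-D3(BJ)/def2-SVP lowers the barrier, counted from the reactant at its lowest located minimum, by 1.9 kcal/mol, both in electronic energy in the gas phase. Then, set against B3LYP-D3(BJ)/def2-SVP, PBE0-D3(BJ)/def2-SVP//B3LYP-D3(BJ)/def2-SVP moves the barrier, counted from the reactant at its lowest located minimum, by 0.3 kcal/mol, which counts as about the same, both in electronic energy in the gas phase. And on the same board, set against B3LYP-D3(BJ)/def2-SVP, ωB97X-D/def2-SVP//B3LYP-D3(BJ)/def2-SVP moves the barrier, counted from the reactant at its lowest located minimum, by 0.4 kcal/mol, which counts as about the same, both in electronic energy in the gas phase.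

We close on where the step leads. The step has a reaction energy in electronic energy between the minima at the two ends of the path at B3LYP-D3(BJ)/def2-SVP in the gas phase that comes to -30.8 kcal/mol. It also has a reaction energy in electronic energy between the minima at the two ends of the path at ωB97M-V/def2-TZVP//B3LYP-D3(BJ)/def2-SVP in the gas phase that comes to -38.8 kcal/mol.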